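`FC(F)(F)[C:7]#[N+:1][S-:6].COC[C:2](c1ncco1)=[O:5]>>COC[C@:2]1(c2ncco2)[S:6][N:1]=[C:7](C(F)(F)F)[O:5]1`

`N#CC[C:7]#[N+:1][S-:6].COC[C:2](c1ncco1)=[O:5]>>COC[C@:2]1(c2ncco2)[S:6][N:1]=[C:7](CC#N)[O:5]1`

One class holds both reactions shown: taken from left to right as drawn, either one is a 1,3-dipolar cycloaddition of a nitrile sulfide to a carbonyl group.

Both the trifluoromethyl member and the cyanomethyl member have the same ketone on the left-hand side, `COC[C:2](=[O:5])c1ncco1`. Its carbonyl carbon C2 is double-bonded to O5 and carries a methoxymethyl group and an oxazole ring. Beside the ketone stands a nitrile sulfide, a chain of three atoms in which C7 is triply bonded to N1, N1 bears a positive formal charge and the terminal S6 a negative one. The right-hand side of each reaction is one uncharged molecule with a five-membered ring, whose atoms run C2, S6, N1, C7, O5 and back to C2. Two bonds are new on that side: C7-O5 forms, and S6-C2 forms. No bond between two atoms is lost altogether. O5-C2 drops to a single bond, and C7-N1 drops from a triple to a double bond. The one group that is changed stands on C7, an atom whose bonds change, on both sides of the reaction. On the left-hand side C7 is the nitrile carbon, and on the right-hand side it is the ring carbon between O5 and N1. In the trifluoromethyl member, C7 carries a carbon with three fluorine atoms. In the cyanomethyl member, C7 carries a methylene carbon, and the cyano group stands on that methylene, one carbon away from C7.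

The four numbers rest on the structures optimised at B3LYP-D3(BJ)/def2-SVP, on which the harmonic frequencies are computed at the same level; a reaction energy is, for both members, the difference between the separate, relaxed molecules of the two sides, left-hand side subtracted from right-hand side; which member has the lower, that is the more negative, reaction energy is said only for differences above 1.0 kcal/mol; the level B3LYP-D3(BJ)/def2-SVP and the gas phase are common to the four reaction energies; free energy is meant at 298.15 K, with each molecule as an ideal gas at 1 atm; a product that is one molecule has less free motion than the two reactants had, and only the free energy counts that loss of entropy.

Taken in electronic energy, the reaction energy is -36.8 kcal/mol in the trifluoromethyl member's case and -37.9 kcal/mol in the cyanomethyl member's; the cyanomethyl member's reaction energy is the lower of the two, by 1.1 kcal/mol.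

In free energy the trifluoromethyl member shows a reaction energy of -20.1 kcal/mol, the cyanomethyl member one of -20.7 kcal/mol; neither is named as the lower, since 0.6 kcal/mol is too close to call.

On paper, the cyanomethyl member's reaction forwards and the trifluoromethyl member's backwards add up to an exchange, whose energy is the cyanomethyl member's reaction energy less the trifluoromethyl member's.

As the kind of energy changes, the trifluoromethyl member's reaction energy shifts by +16.7 kcal/mol, the cyanomethyl member's by +17.2 kcal/mol; that takes the difference from -1.1 kcal/mol to -0.6 kcal/mol: a change of 0.5 kcal/mol.

Within the class (38 counted pairs from 36 reactions), signs aside, the median is 16.7 kcal/mol for a reaction energy's shift and 0.9 kcal/mol for a difference's change, and 1.1 kcal/mol bounds the change in eight pairs out of ten; a lower member can be named in electronic energy in 31 pairs: in free energy the same member is lower in 30, the other in none, and the call is too close in 1; this pair was itself counted for the class.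

If a pair is a new one of this class, the difference in electronic energy serves as the estimate in free energy, to within 1.1 kcal/mol eight times out of ten; the ranking is kept in 30 of 31 ranked pairs; a difference changes by 0.9 kcal/mol in the median, a reaction energy on its own shifts by 16.7 kcal/mol: at least twice as much; what is measured is the change of the kind of energy, not the error of the harmonic treatment.

For this pair the rule is off by 0.5 kcal/mol, a miss within the 1.1 kcal/mol that covers eight pairs in ten; and a ranking is possible in electronic energy (the cyanomethyl member lower) but not in free energy.

How often such an estimate holds was counted on some computed cases of the class; for further cases it may hold less often.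

With the geometries unchanged, a better level, ωB97M-V/def2-TZVP, gives electronic reaction energies of -46.4 kcal/mol for the trifluoromethyl member and -45.9 kcal/mol for the cyanomethyl member. By those values the two reaction energies are too close to rank.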